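How far along its path does the saddle point of this step lie, and does the step go with its class?

Begin with the ring in which the bonds change, in the step drawn as `CC(C)(C)[CH:4]=[N+:2]=[N-:8].FC(F)(F)[C:3]#[CH:1]>>CC(C)(C)[C@@H:4]1[N:2]=[N:8][C:3](C(F)(F)F)=[CH:1]1`: at the saddle point the reacting atoms C4, N2, N8, C3 and C1 form a ring of five. The step drawn here, read from left to right, is a 1,3-dipolar cycloaddition of a diazo compound to an alkyne.

Take the two molecules one at a time. The diazo compound `CC(C)(C)[CH:4]=[N+:2]=[N-:8]` has a chain of three atoms, C4, N2 and N8. C4 is a carbon that carries one hydrogen and a tert-butyl group. N2, in the middle, bears the formal plus charge, and N8, at the end, bears the formal minus charge. Neither nitrogen carries a substituent. The alkyne `[CH:1]#[C:3]C(F)(F)F` has two reacting carbons. C3 carries a trifluoromethyl group, and C1 carries one hydrogen.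

Now read across the arrow to the product `CC(C)(C)[C@H:4]1[CH:1]=[C:3](C(F)(F)F)[N:8]=[N:2]1`. Two bonds form, and each joins an end of the chain to an end of the alkyne. C4-C1 forms between the carbon with the tert-butyl group and the carbon with the hydrogen. N8-C3 forms between the terminal nitrogen and the carbon with the trifluoromethyl group. No bond breaks. C4-N2 drops to a single bond. C1-C3 goes from a triple bond to a double bond. N2-N8 is drawn as a double bond on both sides of the arrow.

Look at the product atom by atom. C4 is bonded to N2 and C1, and it keeps its hydrogen and its tert-butyl group, which gives it four different groups and a configuration as drawn. C3 keeps its trifluoromethyl group, and C1 keeps its hydrogen. C4 and C3, the two ring carbons with substituents other than hydrogen alone, are both bonded to C1. The product is drawn with no formal charges. Those are the atoms to watch along the path.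

Energies are electronic, at B3LYP-D3(BJ)/def2-SVP in the gas phase, counted from the complex of the two partners; how far a bond has come means the share made of its change in Wiberg bond order between the path's two ends. This step's barrier is 10.3 kcal/mol and its reaction energy -56.7 kcal/mol. The saddle point has C4-C1 at 2.28 Å (bond order 0.30) and N8-C3 at 2.37 Å (bond order 0.21). The 233 steps of its class, computed alike, have a median of 27% for how far the two forming bonds have come at the saddle point, and eight of ten lie between 23% and 30%; here it is 23% on the mean: this step lies at the lower edge of that span, within a point of its end. Up to a reaction energy of -44.0 kcal/mol, their median, these steps make up the more downhill half, with saddle points at a median of 25%; the other half at 28%: in this class the bonds have come less far at the saddle points of the more downhill steps; this step is of the more downhill half. Its class beside two others computed alike, in the order of their median reaction energies; each gives that median and the median of how far the bonds have come at the saddle points: this step's class, 233 steps: -44.0 kcal/mol, 27%; a [2+2] cycloaddition of a ketene with a carbonyl compound to a beta-lactone, 342 steps: -30.7 kcal/mol, 34%; a 1,5-electrocyclisation of a vinyldiazo compound to a 3H-pyrazole, 58 steps: -2.4 kcal/mol, 41%. Within 4 points of the median of this step's class: there lie eight of ten or more of its steps, and so much a next step of the class has to allow for; less far the more downhill that next step is. At the more reliable ωB97M-V/def2-TZVP the median reaction energy for the 1,5-electrocyclisation of a vinyldiazo compound to a 3H-pyrazole would be about -9 kcal/mol in place of -2.4 kcal/mol.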